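The problem as it is set: `C=C(C)[C:9](O)([OH:4])[CH3:1].[O:6]=[NH:5]>>[OH:6][NH:5][CH3:1].C=C(C)[C:9](O)=[O:4]` is a step in which the reactants `C=C(C)C(C)(O)O` and `N=O` give the products `CNO` and `C=C(C)C(=O)O`. How high is the barrier, and what is the reaction energy? The convention for both answers is the following. The saddle point and the energies are the RGD1 data set's: electronic energies at B3LYP-D3/TZVP in the gas phase, each side as the set optimised it, each molecule on its own. The set assigned the saddle point to this reaction with a trained classifier and reports no path followed from it at a DFT level. Bond orders (Wiberg, IAO basis) and IAO charges are ours, at B3LYP-D3(BJ)/def2-SVP on the set's geometries.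

The solution begins with the drawn structures. C1 is a methyl carbon bonded to C9 in the reactant and to N5 in the product. H4 is bonded to O4 in the reactant and to O6 in the product. The bonds C1-N5 and O6-H4 form, while C1-C9 and H4-O4 break. The six reacting atoms close a ring at the saddle point.

What remains to be settled is the cost of moving a methyl group within such a ring, and how far the two breaking bonds are stretched. The forecaster reasoned that the ring would force a front-side transfer at the methyl carbon with poor overlap, so that the barrier should be high. It reasoned that a reactive nitroso partner, a developing carbonyl group and the second hydroxyl group on C9 would offset part of that cost. The forecaster expected heavy-atom motion to mark the transition state, with C1-C9 strongly stretched. The forecaster thought that O4 would turn acidic only once C1-C9 is largely cleaved, so that H4 should remain bound mainly to O4 and be only slightly lengthened.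

For the climb, the calculation gives a barrier of 52.1 kcal/mol above the separate reactants. On that height: the blind forecast of 50.0 kcal/mol for the barrier came out 2.1 kcal/mol too low. The two sides differ by a -33.8 kcal/mol reaction energy. The way back has an 85.9 kcal/mol reverse barrier above the separate products.

The optimised saddle point has C1-C9 at 2.37 Å at the transition state and H4-O4 at 1.03 Å. The forecast of 2.15 Å for C1-C9 came out 0.22 Å too short. As for the bond to hydrogen, the forecast of 1.05 Å for H4-O4 came out 0.02 Å too long, which counts as a hit. In terms of bond order, the bond order of C1-C9 at the transition state, 0.36, is smaller than that of H4-O4, 0.64, and at the transition state, H4-O4 is less advanced than C1-C9.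

Answer: a barrier of 52.1 kcal/mol above the separate reactants at B3LYP-D3/TZVP; a reaction energy of -33.8 kcal/mol at B3LYP-D3/TZVP.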